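Study note, for later: one saddle point, four levels.

The reaction as drawn: `[H]/N=[CH:1]\[O:6]C.[H]/[N:3]=[CH:5]/C(=C)C>>[H]/N=[CH:1]\[NH:3][CH:5](C(=C)C)[O:6]C`. On the left, C1 carries one hydrogen, a double bond to a nitrogen that has its own hydrogen, and O6, which bears a methyl group. In the partner, C5 carries one hydrogen, the double bond to N3, and a carbon with a methylene end and a methyl group. N3 has a single hydrogen besides C5. On the right, the methoxy group is bonded to C5, and N3 is bonded to both C1 and C5. Every hydrogen stays on its own atom.

So N3-C1 forms, C5-O6 forms, O6-C1 breaks, and C5-N3 drops to a single bond, all in the same step. The methoxy group changes carbons, and the nitrogen of the partner takes its place on C1. At the saddle point the reacting atoms N3, C1, O6 and C5 form a ring of four atoms.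

The saddle point and the minima on both sides were optimised at B3LYP-D3(BJ)/def2-SVP. The other three levels are single points on those geometries. Two things are open. How high is this saddle point above the two separated molecules? And how far does that number differ from one level to the next?

What follows is electronic energy at B3LYP-D3(BJ)/def2-SVP in the gas phase wherever nothing else is named, with each barrier counted from the separated molecules. For this four-atom ring the calculation finds a barrier of 53.3 kcal/mol in electronic energy above the separated molecules at B3LYP-D3(BJ)/def2-SVP in the gas phase.

Now the other levels, one at a time, starting with the one that keeps the same basis set. What does B3LYP/def2-SVP make of these structures? On those geometries the step comes out with a barrier of 60.4 kcal/mol in electronic energy above the separated molecules at B3LYP/def2-SVP//B3LYP-D3(BJ)/def2-SVP in the gas phase. Going from B3LYP-D3(BJ)/def2-SVP to B3LYP/def2-SVP//B3LYP-D3(BJ)/def2-SVP, in electronic energy in the gas phase, raises the barrier, counted from the separated molecules, by 7.1 kcal/mol.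

Then come the two levels that change both functional and basis set. What does M06-2X/def2-TZVP give for this step? On the same geometries the step has a barrier of 62.5 kcal/mol in electronic energy above the separated molecules at M06-2X/def2-TZVP//B3LYP-D3(BJ)/def2-SVP in the gas phase. Going from B3LYP-D3(BJ)/def2-SVP to M06-2X/def2-TZVP//B3LYP-D3(BJ)/def2-SVP, in electronic energy in the gas phase, raises the barrier, counted from the separated molecules, by 9.2 kcal/mol.

And the remaining one, ωB97M-V/def2-TZVP? Again on those geometries, the step stands at a barrier of 60.3 kcal/mol in electronic energy above the separated molecules at ωB97M-V/def2-TZVP//B3LYP-D3(BJ)/def2-SVP in the gas phase. Going from B3LYP-D3(BJ)/def2-SVP to ωB97M-V/def2-TZVP//B3LYP-D3(BJ)/def2-SVP, in electronic energy in the gas phase, raises the barrier, counted from the separated molecules, by 7.0 kcal/mol.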